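Let us begin at the reactant end, where the two molecules lie side by side and every bond is still as drawn. One partner is `CC(=O)[N-:9][N+:5](C)=[CH2:3]`. Look at its three-atom chain: the methylene carbon C3 is doubly bonded to N5, which carries a methyl group and a formal positive charge, and N5 is singly bonded to N9, which carries the formal negative charge and the acetyl group. The other partner is `N#CC[CH:7]=[CH2:1]`, a terminal alkene. C1 is its methylene end, and C7 bears the methylene group that leads on to the cyano group.

What has to happen to reach `CC(=O)[N:9]1[N:5](C)[CH2:3][CH2:1][C@@H:7]1CC#N`? You can read it off the drawings. C3-C1 forms and N9-C7 forms. C3-N5 drops to a single bond, and C1-C7 drops to a single bond as well. The ring that results has five members: two nitrogens and three carbons. In the calculation the transition state has the exo shape.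

Now you have the questions for the walk along the path. Where does the transition state lie in the stretch in which the bonds change? How long are the two new bonds there? Does the path pause anywhere on the way? And how high is the climb?

Two conventions are needed, and then we go. On the bookkeeping of bonds, charges are IAO charges and bond orders are Wiberg bond orders in the IAO basis. On the energies, the level is B3LYP-D3(BJ)/def2-SVP in the gas phase and the energies are given in electronic energy, unless something else is named; a barrier is counted from the complex of the two partners.

Take the pause question at once: the path runs in one stage. Where along it is the saddle point? In the calculation, the transition state comes at 45% of the stretch of the path in which the bonds change. Stop there and look at the two gaps between the partners, the carbon-carbon one and the nitrogen-carbon one. 45% into the stretch of the path in which the bonds change, the electronic energy at B3LYP-D3(BJ)/def2-SVP in the gas phase stands at 8.5 kcal/mol above the complex of the two partners; C3-C1 is 2.18 Å long (bond order 0.37), N9-C7 is 2.30 Å long (0.27). How does that place the saddle point? By the calculation's own measure, judged by how far the bond changes have come, the transition state is early.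

You will also want to know where each new bond passes the middle of its own change. For the carbon-carbon bond, C3-C1 reaches half of its change at 52% of the stretch of the path in which the bonds change. For the nitrogen-carbon bond, N9-C7 reaches half of its change at 63% of that stretch.

Move on now toward the product end, and look again at the same two distances and at the energy. 76% into the stretch of the path in which the bonds change, the electronic energy at B3LYP-D3(BJ)/def2-SVP in the gas phase stands at 8.1 kcal/mol below the complex of the two partners; C3-C1 is 1.66 Å long (bond order 0.89), N9-C7 is 2.00 Å long (0.63).

What remains is the height of the climb, which you meet twice, on the same geometries. The path itself shows an 8.5 kcal/mol barrier in electronic energy above the complex of the two partners at B3LYP-D3(BJ)/def2-SVP in the gas phase. A single-point energy on those structures yields a 12.5 kcal/mol barrier in electronic energy above the complex of the two partners at ωB97M-V/def2-TZVP//B3LYP-D3(BJ)/def2-SVP in the gas phase.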